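Look at what sits on the reacting atoms in `CCS[C@@H]1C[C@:2]2(C(=O)OC)[CH:1]=[CH:4][C@H:8]1[O:5][C:6]2=O>>CCS[C@@H]1C[C:2](C(=O)OC)=[CH:1][CH:4]=[CH:8]1.O=[C:6]=[O:5]`. The step drawn here, read from left to right, is a retro-Diels-Alder loss of carbon dioxide from the bicyclic adduct of a 2-pyrone and an alkene. In the reactant, C2 carries the methyl ester group and is bonded to C1, to the lactone carbonyl carbon C6 and to a ring methylene. C8 carries one hydrogen and is bonded to C4, to the lactone oxygen O5 and to the ring carbon bearing the ethylthio group. That carbon and the methylene are neighbours, and they form one of three two-atom bridges between C2 and C8. The second bridge is the double bond between C1 and C4, and the third is the lactone unit of C6 and O5. Two bonds break: C2-C6 and C8-O5. Both tie the lactone bridge to the rest of the molecule. O5-C6 rises to a double bond, and C6 leaves with O5 and its carbonyl oxygen as carbon dioxide. In the six-membered carbon ring of the other product, C2-C1 rises to a double bond, C4-C8 rises to a double bond and C1-C4 drops to a single bond. This ring holds a run of four carbons, from C2 to C8, with the ester group on C2 at one end and the ethylthio-bearing carbon next to C8 at the other.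

The geometries are those optimised in the gas phase, and a solvent model enters by single-point energies on them; barriers are heights above the reactant at its lowest located minimum; barriers are told in electronic energy, at B3LYP-D3(BJ)/def2-SVP. This step's barrier stands at 26.9 kcal/mol in the gas phase and at 25.9 kcal/mol in a conductor-like polarizable continuum model of toluene, and the shift is -1.0 kcal/mol. Among the steps counted for the class, 400 in all, eight of ten shifts lie from -1.2 kcal/mol to -0.3 kcal/mol, around a median of -0.9 kcal/mol; this step is one of the counted; it lies within that span. Should a further step of the class come up, take 0.9 kcal/mol off its barrier in the gas phase to estimate the one in the conductor-like model of toluene; the margin on that is 0.6 kcal/mol, the farthest that the span runs from its median; the margin tells how well the one medium's barrier can stand in for the other's, nothing on the continuum model's accuracy; with 0.6 kcal/mol of margin on 0.9 kcal/mol, eight cases of ten share the sign of the shift, while its size runs from -1.2 kcal/mol to -0.3 kcal/mol. Worked through for this step, 26.9 kcal/mol less 0.9 kcal/mol equals 26.0 kcal/mol; computed in the conductor-like model of toluene, the barrier is 25.9 kcal/mol; the two lie 0.1 kcal/mol apart, inside the margin; had nothing been taken off, 1.0 kcal/mol would lie between the two. With the geometries unchanged, a better level, ωB97M-V/def2-TZVP, gives this step a gas-phase barrier of 34.6 kcal/mol.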